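A: In `c1ccc(cc1)-n1c(N(C(c2ccc(Cl)cc2)=O)C[CH:8]=[CH2:3])[c:4]c(-c2ccccc2)n1>>c1cc(Cl)ccc1C(N1C[C@@H:8]([c:4]2c(nn(-c3ccccc3)c12)-c1ccccc1)[CH2:3])=O` the one bond to make is C8-C4, and no bond breaks outright; C3-C8 falls to a single bond.

B: What sits on the reacting atoms?

A: C4 is the radical carbon of a five-membered ring with two nitrogens. It stands between a carbon bearing a phenyl group and a carbon bearing the amide nitrogen. That nitrogen carries the chlorobenzoyl group and the allyl group, whose inner carbon is C8 and whose terminal methylene carbon is C3.

B: So C4 bonds to the inner carbon. What does that close?

A: In kind, the step is a closure of a five-membered ring by an aryl radical on an allyl group.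

B: And where is C3 in the product?

A: Outside the new ring, as a methylene carbon on C8 that carries the unpaired electron.

B: How far apart are C8 and C4 in the transition state, and what has become of the double bond there?

A: The geometry has C8-C4 measuring 2.24 Å at the saddle point, with a C3-C8 separation of 1.35 Å in the transition structure. For the double bond, the calculation shows a C3-C8 separation of 1.32 Å at the start of the path and a C3-C8 distance of 1.48 Å at the end of the path. The new bond shows C8-C4 measuring 1.51 Å in the path's last minimum.

B: How large is the barrier?

A: For the energies, the zero is the minimum on the reactant side, in gas-phase free energy (low modes treated after Grimme, at 298 K and 1 atm). Energies and structures stem from a neural network potential, OrbMol v2. The ring closure has a barrier that comes to 5.6 kcal/mol. The path started from one initial conformer.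

B: And where does the step come out?

A: The calculation places it at a reaction energy of -27.3 kcal/mol from one end of the path to the other. The potential mimics ωB97M-V/def2-TZVPD.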